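For `C=C/C=C/Br` and `O=C1C=CC(=O)N1C1CC1`, how high are the barriers of the exo and endo paths, and what do the two transition states have in common and where do they part?

The answer starts with the drawn structures. In `Br/[CH:5]=[CH:4]/[CH:2]=[CH2:8]` the chain runs C5, C4, C2, C8: a bromine sits on C5 at one end, C8 is a bare methylene end, and C4 and C2 carry hydrogen alone. In `O=C1N(C2CC2)C(=O)[CH:1]=[CH:7]1` a carbon-carbon double bond joins C1 and C7. Each of these two carbons is bonded to a carbonyl carbon, and both carbonyl groups belong to a five-membered imide ring whose nitrogen bears a cyclopropyl group.

Two new bonds are needed to join the molecules: C8-C7 forms and C5-C1 forms. C2-C4 rises to a double bond, while C8-C2 drops to a single bond, C4-C5 drops to a single bond and C7-C1 drops to a single bond. A six-membered ring results, made of C1, C5, C4, C2, C8 and C7 and fused to the imide ring at C1 and C7. The bromine stays on C5.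

Both paths make these same bonds, so the fork lies in the name. The exo path leads to `O=C1[C@H]2[C@H](CC=C[C@@H]2Br)C(=O)N1C1CC1` and the endo path leads to `O=C1[C@H]2[C@@H](Br)C=CC[C@H]2C(=O)N1C1CC1`.

The forecaster reasoned that the two carbonyl groups could interact through space with the developing π system on the endo path. The forecaster judged that the rigid imide ring would allow this at small expense. The forecaster assumed that the cyclopropyl group would be too remote to discriminate between the two approaches. The bromine might have pushed the other way. The forecaster reasoned that the trans arrangement would keep it in an outside position, and that it would cause little trouble on either path. The forecaster thought that the bromine would act mainly through its electronic effect on the chain. The forecaster expected that the endo path would have the lower barrier, and that the halogen would slightly erode the gap.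

Unless something else is named, an energy here is an electronic energy at ωB97M-V/def2-TZVP on geometries from B3LYP-D3(BJ)/def2-SVP in the gas phase, and a barrier is counted from the separated molecules. Concerning the ordering of the two paths, the blind forecast that the endo path would have the lower barrier holds: the barrier in electronic energy above the separated molecules at ωB97M-V/def2-TZVP//B3LYP-D3(BJ)/def2-SVP in the gas phase on the endo path, 12.7 kcal/mol, is lower than that on the exo path, 16.0 kcal/mol. The blind forecast of 2.0 kcal/mol for the gap by which the endo path would lie below the other, both barriers taken in electronic energy above the separated molecules at ωB97M-V/def2-TZVP//B3LYP-D3(BJ)/def2-SVP in the gas phase, came out 1.3 kcal/mol too small, which counts as a hit.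

Next come the saddle points, one path at a time. In both, the reacting atoms form a ring of six atoms. C8-C7 at the exo transition state, 2.20 Å, is shorter than C5-C1, 2.36 Å. For the partner structure, C8-C7 at the endo transition state, 2.17 Å, is shorter than C5-C1, 2.37 Å.

Progress along the forming bonds needs a measure, and here bond orders are Wiberg bond orders in the IAO basis, at B3LYP-D3(BJ)/def2-SVP. Setting the two saddle points side by side, the two paths are about the same in the C5-C1 distance, the mean share of their change in bond order that the two forming bonds have made and the synchronicity, all at the transition state. As for their position along the reaction coordinate, the transition state is early in both paths.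

With both structures described, the heights can be compared directly. The barrier in electronic energy above the separated molecules at ωB97M-V/def2-TZVP//B3LYP-D3(BJ)/def2-SVP in the gas phase of the endo path lies 3.3 kcal/mol below that of the exo path. As the verdict on the fork, the endo path is favoured over the exo path, of the paths computed.

The two products each have an energy of their own relative to the starting molecules, and the reaction energy in electronic energy between the separate, relaxed molecules of the two sides at ωB97M-V/def2-TZVP//B3LYP-D3(BJ)/def2-SVP in the gas phase on the exo path, -52.3 kcal/mol, is lower than that on the endo path, -50.4 kcal/mol.

The geometry calculations carry barriers of their own, and the barrier in electronic energy above the separated molecules at B3LYP-D3(BJ)/def2-SVP in the gas phase on the endo path, 5.5 kcal/mol, is lower than that on the exo path, 8.9 kcal/mol.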